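`CO[C@H:9]1[CH:5]=[CH:6][CH2:2][S:1]1(=O)=O`

C9-S1 and C2-S1 are the two bonds that break in `CO[C@H:9]1[CH:5]=[CH:6][CH2:2][S:1]1(=O)=O>>CO/[CH:9]=[CH:5]/[CH:6]=[CH2:2].O=[S:1]=O`. The step drawn here, read from left to right, is a cheletropic loss of sulfur dioxide from a 3-sulfolene to a diene.

No bond forms between atoms that were apart in the reactant. The carbon skeleton stays the chain C9, C5, C6, C2, and everything else that changes on it is a change of bond order. The reactant `CO[C@H:9]1[CH:5]=[CH:6][CH2:2][S:1]1(=O)=O` is a five-membered ring, read round as S1, C9, C5, C6, C2 and back to S1. Sulfur is the one heteroatom in the ring. S1 carries two oxygens, each drawn with a double bond, and its two ring bonds go to carbon, one to C9 and one to C2. These two carbons are not alike. C2 is a plain methylene, with two hydrogens and C6 as its other neighbour. C9 carries one hydrogen and a methoxy group, and it is a stereocentre as drawn, its four groups being the methoxy oxygen, the hydrogen, S1 and C5. C5 and C6 each carry one hydrogen, and C5-C6 is the ring's one carbon-carbon double bond.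

C5-C6 drops to a single bond. C9-C5 rises to a double bond, and C6-C2 rises to a double bond. S1 leaves with its two oxygens as sulfur dioxide, `O=S=O`, bonded to no carbon. The diene `CO/[CH:9]=[CH:5]/[CH:6]=[CH2:2]` is an open chain: C9 keeps its methoxy group and one hydrogen but is no stereocentre now, the methoxy group stands trans to C6 across C9-C5 as drawn, and C2 is a terminal methylene.

On geometries from B3LYP-D3(BJ)/def2-SVP throughout: electronic energies in the gas phase, with barriers from the reactant at its lowest located minimum. At B3LYP-D3(BJ)/def2-SVP this step's barrier is 12.6 kcal/mol, at ωB97M-V/def2-TZVP 26.0 kcal/mol: a move by +13.4 kcal/mol. Of its class 477 steps are computed alike: for them that move has a median of +14.2 kcal/mol, and eight of ten lie between +13.2 kcal/mol and +15.4 kcal/mol: this step lies inside that span. In eight of ten or more of these steps the class's median, added to the barrier at B3LYP-D3(BJ)/def2-SVP, gave the barrier at ωB97M-V/def2-TZVP to within 1.2 kcal/mol: on a next step of the class computed alike allow for that much. Tried on this step: 26.8 kcal/mol expected, 26.0 kcal/mol found at ωB97M-V/def2-TZVP: off by 0.8 kcal/mol, inside the allowance.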